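`C[S:9]Cc1cccc(F)c1.C=C[CH2:8][Br:2]`

S9-C8 has to form and C8-Br2 has to break: `C[S:9]Cc1cccc(F)c1.C=C[CH2:8][Br:2]>>C=C[CH2:8][S@+:9](C)Cc1cccc(F)c1.[Br-:2]`. As drawn, from left to right, this step is a bimolecular alkylation of a sulfide by an alkyl halide to a sulfonium salt.

Reading the left side, S9 is bonded to two carbons: a methyl group and a benzyl methylene whose ring carries one fluorine. C8 is a methylene bonded to Br2 and to a vinyl group. On the right, S9 holds three carbons and a formal positive charge, and Br2 has gone off as a free bromide ion. These are the only two bonds that change as drawn.

A synthetic chemist handed a computed barrier for this step has a plain question to ask. How high is it? Then, straight away: which barrier is meant? Is it a bare electronic energy or a free energy, and how far does that choice move the number? What does the method behind the energy do to it, and what does the medium around the molecules do? Those things need pinning down before the number goes into any plan.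

We need an agreed starting point. Energies are given in electronic energy at ωB97M-V/def2-TZVP//B3LYP-D3(BJ)/ma-def2-SVP (with p functions on hydrogen) in a conductor-like polarizable continuum model of acetonitrile, unless something else is named, and a barrier is counted from the separated molecules; the geometries were optimised in that medium too. On that footing, the saddle point between the two sides has a 14.9 kcal/mol barrier in electronic energy above the separated molecules at ωB97M-V/def2-TZVP//B3LYP-D3(BJ)/ma-def2-SVP (with p functions on hydrogen) in a conductor-like polarizable continuum model of acetonitrile.

Now the kinds of energy, one at a time. Zero-point energy is the vibrational energy a molecule keeps even in its lowest state. Counting it, the step has a 15.2 kcal/mol barrier in electronic energy with zero-point energy above the separated molecules at ωB97M-V/def2-TZVP//B3LYP-D3(BJ)/ma-def2-SVP (with p functions on hydrogen) in a conductor-like polarizable continuum model of acetonitrile. Next comes a 15.5 kcal/mol barrier in enthalpy above the separated molecules at ωB97M-V/def2-TZVP//B3LYP-D3(BJ)/ma-def2-SVP (with p functions on hydrogen) in a conductor-like polarizable continuum model of acetonitrile.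

With the free energy, the choices start to multiply. The plain treatment gives a 26.1 kcal/mol barrier in free energy (harmonic, 1 atm) above the separated molecules at ωB97M-V/def2-TZVP//B3LYP-D3(BJ)/ma-def2-SVP (with p functions on hydrogen) in a conductor-like polarizable continuum model of acetonitrile. The low modes can be handled another way, and then the step shows a 27.9 kcal/mol barrier in free energy (low modes after Grimme, 1 atm) above the separated molecules at ωB97M-V/def2-TZVP//B3LYP-D3(BJ)/ma-def2-SVP (with p functions on hydrogen) in a conductor-like polarizable continuum model of acetonitrile. The standard state is the last choice on this list. Changing it, the step has a 26.0 kcal/mol barrier in free energy (low modes after Grimme, 1 M) above the separated molecules at ωB97M-V/def2-TZVP//B3LYP-D3(BJ)/ma-def2-SVP (with p functions on hydrogen) in a conductor-like polarizable continuum model of acetonitrile. The plain treatment at that standard state gives a 24.2 kcal/mol barrier in free energy (harmonic, 1 M) above the separated molecules at ωB97M-V/def2-TZVP//B3LYP-D3(BJ)/ma-def2-SVP (with p functions on hydrogen) in a conductor-like polarizable continuum model of acetonitrile.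

Keeping the bare electronic energy and changing only the method is the next test. With the saddle point and the minima on both sides kept as optimised at B3LYP-D3(BJ)/ma-def2-SVP (with p functions on hydrogen), the barrier in electronic energy above the separated molecules in a conductor-like polarizable continuum model of acetonitrile comes to 5.8 kcal/mol at B3LYP-D3(BJ)/ma-def2-SVP (with p functions on hydrogen), 6.9 kcal/mol at B3LYP-D3(BJ)/def2-TZVP, 10.9 kcal/mol at PBE0-D3(BJ)/def2-TZVP and 14.9 kcal/mol at ωB97M-V/def2-TZVP.

That leaves the medium. How much of the barrier hangs on it? Going from the gas phase to a conductor-like polarizable continuum model of dichloromethane at B3LYP-D3(BJ)/ma-def2-SVP (with p functions on hydrogen), both on the geometries optimised in a conductor-like polarizable continuum model of acetonitrile, in electronic energy, lowers the barrier, counted from the separated molecules, by 9.1 kcal/mol. Next, going from the gas phase to a conductor-like polarizable continuum model of acetonitrile at B3LYP-D3(BJ)/ma-def2-SVP (with p functions on hydrogen), both on the geometries optimised in a conductor-like polarizable continuum model of acetonitrile, in electronic energy, lowers the barrier, counted from the separated molecules, by 10.5 kcal/mol. Then, going from the gas phase to a conductor-like polarizable continuum model of water at B3LYP-D3(BJ)/ma-def2-SVP (with p functions on hydrogen), both on the geometries optimised in a conductor-like polarizable continuum model of acetonitrile, in electronic energy, lowers the barrier, counted from the separated molecules, by 10.8 kcal/mol.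

Where does the step lead once the bromide ion is free? The path ends with a -10.1 kcal/mol reaction energy in electronic energy between the minima at the two ends of the path at B3LYP-D3(BJ)/ma-def2-SVP (with p functions on hydrogen) in a conductor-like polarizable continuum model of acetonitrile. It also ends with a -10.3 kcal/mol reaction energy in electronic energy between the minima at the two ends of the path at ωB97M-V/def2-TZVP//B3LYP-D3(BJ)/ma-def2-SVP (with p functions on hydrogen) in a conductor-like polarizable continuum model of acetonitrile.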